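What happens at the reacting atoms of this step, and how far apart do two kinds of calculation place its barrier?

Start with the groups that sit on the reacting atoms in the drawing: `C=[CH:5][O:3][C:8](=C)[NH:7]N>>C=[C:8]=[O:3].C=[CH:5][NH:7]N`. A class here gathers steps in which the same bonds change; in this step a carbon-nitrogen bond forms, a carbon-nitrogen bond breaks, a carbon-oxygen bond breaks and a carbon-oxygen single bond becomes a double bond; its fellow members are steps that start from one molecule, from two public data sets, recomputed here. Membership goes by the changing bonds and by which of them share an atom, not by what else the molecule bears; the largest member has 10 non-hydrogen atoms.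

Now to the step itself. The reactant is an open-chain ether, and O3 is the bridge between C5 and C8. C5 carries one hydrogen and a double bond to a terminal methylene group. C8 carries a double bond to a second terminal methylene group and a single bond to N7, and it has no hydrogen. N7 carries one hydrogen and a terminal amino nitrogen, which makes the nitrogen pair a hydrazine unit attached to C8. C5 and N7 share no bond in the reactant, and O3 and C8 lie between them. In the step, the N7-C5 bond forms, the C5-O3 bond breaks, the N7-C8 bond breaks, and C8-O3 rises to a double bond. At the saddle point, C5, O3, C8 and N7 form a ring of four atoms. The products are two separate molecules. One is ketene, where C8 has a double bond to its methylene group and another to O3. The other is a vinyl hydrazine, where C5 now bears N7.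

Gas phase, electronic energies, barriers from the minimum at the reactant end of the path; the geometries come from B3LYP-D3(BJ)/def2-SVP. The barrier of this step: 57.9 kcal/mol at B3LYP/def2-SVP; 56.9 kcal/mol at B3LYP-D3(BJ)/def2-SVP; the move, -1.0 kcal/mol. In its class, 128 steps computed alike, the same change comes to -0.9 kcal/mol in the median and to between -2.0 kcal/mol and -0.4 kcal/mol in eight of ten: this step lies inside that span. The class moves by -0.9 kcal/mol in the median, by less than its allowance; on a single step the median may help or not; for a next step computed alike expect the barrier at B3LYP-D3(BJ)/def2-SVP within 1.1 kcal/mol of its barrier at B3LYP/def2-SVP plus the class's median: it held in eight of ten or more of these steps. If nothing is added, this step's barrier at B3LYP/def2-SVP is 1.0 kcal/mol off the one at B3LYP-D3(BJ)/def2-SVP; adding the median gives 57.0 kcal/mol and leaves 0.1 kcal/mol: within the allowance. This step is one of the 128 steps counted.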